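How high is the barrier for swinging the chlorinated benzene ring past the fused ring system in this molecule? Take the drawing first. `[c:7]1(-[c:2]2[c:1]([Cl:3])c(cc([cH:4]2)Cl)Cl)[n:8]nc2sc(-c3ccc(OC)cc3)[n:5][n:9]12` The moving part is C7-C2, the bond joining the fused ring system to the chlorinated benzene ring. The source of coordinates and energies is OrbMol v2, which is a neural network potential. Next to the axis, N9 belongs to a fused ring, N8 is bare, C1 bears a chlorine and C4 bears a hydrogen. The step is the passage of two linked aromatic rings through a common plane. Going through the plane brings N9 past C4 and N8 past C1.

A forecaster looked only at the drawing and reasoned from the contacts around the moving bond. The forecaster saw that the chlorine on the neighbouring meta carbon buttressed Cl3, leaving it little room to bend away from the other ring. The five-membered ring splayed its substituents outward, the forecaster reasoned, and that made ortho contacts softer than in a biphenyl. In the flat form Cl3 sat against the lone pair of N8, a moderate clash with added repulsion between two electron-rich atoms, while H4 sat beside N9 and pointed toward the lone pair of N5, a mildly attractive contact that joined conjugation in favouring flatness. These effects partly cancelled, the forecaster judged, leaving the flat form as only a low hump. The ring was expected to turn far enough to move Cl3 away from N8 and to stop well short of a right angle, where conjugation and the contact at H4 would be lost. With a chlorine against a lone pair as the only real penalty, the forecaster committed to a small barrier.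

Gas-phase electronic energy is meant, counted from the first minimum. Turning the ring takes a climb of 1.8 kcal/mol to the saddle point. The barrier comes from a single initial conformer. The guess of 1.8 kcal/mol for the barrier met the computed value. The twist of one ring against the other goes from about 45° at the start to 0° in the transition state and to about 45° at the end. The guess of 41° for the twist at the start was about 4° too narrow. The torsion N9-C7-C2-C1 is -179° at the saddle point. At the transition state, where N9 meets C4, N5···H4 is down to 2.18 Å. Where N8 passes C1, the nearest approach is N8···Cl3 at 2.91 Å. The potential was fitted to ωB97M-V in def2-TZVPD. C7-C2 keeps the value 1.47 Å from start to end, and the angle C7-C2-C4 is 118° at all three points. The end lies at 0.0 kcal/mol against the start, which counts as level. Only this passage was computed, not the one that brings N9 past C1.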